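Look at the two molecules as drawn, `c1ccc(O[C:7]([CH:6]=[C:9]=[O:8])=[O:10])cc1` and `CO[C:5]#[CH:1]`, and begin with what sits on or next to the reacting atoms. What does the ester carry? C7 bears a phenoxy group and the carbonyl oxygen O10, and its third neighbour is C6, a carbon with one hydrogen. C6 is doubly bonded to C9, and C9 is doubly bonded to O8, so this end of the molecule is a ketene. And the alkyne? C5 bears a methoxy group, C1 bears one hydrogen, and a triple bond joins the two.

Now the product, `CO[c:5]1[o:10][c:7](Oc2ccccc2)[cH:6][c:9](=[O:8])[cH:1]1`. What do you see there? A six-membered ring with one oxygen in it. Walk around it: O10, C5, C1, C9, C6, C7, and back to O10. The carbonyl oxygen of the ester has become the ring oxygen, and the ketene carbon C9 has become the ring's carbonyl carbon, still bearing O8. The methoxy group stands on C5 and the phenoxy group on C7, so both flank O10. C1 and C6 each keep their hydrogen and lie on either side of C9.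

Which bonds must form, then? Two: O10-C5 and C9-C1, and each joins one molecule to the other. The alkyne thus supplies two ring atoms and the ester four. The bonds between them have to shift as well, and all of this happens in one step. How high is the barrier of that step?

Each number in a solvent rests on single points at the gas-phase geometries, in electronic energy at B3LYP-D3(BJ)/def2-SVP, and is set against the gas phase; the barrier is counted from the complex of the two partners; up to 0.5 kcal/mol counts as about the same. For this step the calculation arrives at a barrier of 10.8 kcal/mol in the gas phase. In the conductor-like model acetonitrile lowers the barrier by 0.2 kcal/mol and toluene lowers it by 0.1 kcal/mol: both count as about the same as in the gas phase. In SMD acetonitrile lowers the barrier by 0.1 kcal/mol and toluene lowers it by 0.2 kcal/mol: both count as about the same as in the gas phase. The conductor-like model and SMD lie within 0.5 kcal/mol of each other in the barrier, for each solvent. By charge is meant the IAO charge. The labelled atoms are C1 and C5 of the alkyne and C6, C7, C9, O8 and O10 of the ester: O10-C5 and C9-C1 form, C7-C6 rises to a double bond, O10-C7 drops to a single bond, C6-C9 drops to a single bond, and C5-C1 drops to a double bond. The labelled atoms bear about as much charge, whatever its sign, at the transition state as at the reactant end of the path. Take 100 steps computed alike whose labelled atoms bear about as much charge, signs aside, at the transition state: acetonitrile in the conductor-like model lowers the barrier in 46 of them, leaves it about the same in 36 and raises it in 18; this step is among the 36 with about the same barrier; in SMD acetonitrile leaves this step's barrier about the same.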